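`N#C[C:2]1(C#N)[CH2:5][N:1]1c1ccc(-c2ccccc2)cc1`

Take nothing on trust; start with the drawing alone. At the reactant end of the path, before any bond has started to change, N1, C2 and C5 form a three-membered ring. N1 carries a benzene ring, and that ring bears a phenyl group at the position opposite N1. C2 carries two cyano groups and no hydrogen. C5 is a methylene carbon with two hydrogens. Check this against the step as drawn: `N#C[C:2]1(C#N)[CH2:5][N:1]1c1ccc(-c2ccccc2)cc1>>N#C[C-:2](C#N)[N+:1](c1ccc(-c2ccccc2)cc1)=[CH2:5]`. The step drawn here, read from left to right, is a ring opening of an aziridine to an azomethine ylide.

Read the two sides atom by atom. One bond breaks: C2-C5. N1 stays joined to C2, to C5 and to the benzene ring. N1-C5 rises to a double bond, N1 takes a formal positive charge, C2 takes a formal negative charge, and the three-membered ring is gone. The two cyano groups stay on C2 and the two hydrogens stay on C5. The benzene ring and its phenyl group are drawn alike on both sides.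

A drawing carries bonds and formal charges; energies and bond lengths have to come from the calculation. The terms need fixing. Unless something else is named, an energy here is an electronic energy at B3LYP-D3(BJ)/def2-SVP in the gas phase, and a barrier is counted from the minimum at the reactant end of the path. Likewise, by bond order is meant the Wiberg bond order in the IAO basis, by charge the IAO charge.

Now the suspect bond, C2-C5: how long is it, and what order does it keep, near the middle of the stretch in which the bonds change? 51% into the stretch of the path in which the bonds change, the electronic energy at B3LYP-D3(BJ)/def2-SVP in the gas phase stands at 23.1 kcal/mol above the minimum at the reactant end of the path; C2-C5 is 1.92 Å long (bond order 0.62). And where does C2-C5 pass the midpoint of its own change? C2-C5 reaches half of its change at 58% of the stretch of the path in which the bonds change. Along the path the bonds change in one stage.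

Where, then, does the transition state lie? The transition state lies at 63% of the stretch of the path in which the bonds change. Does it lean to either end of the path? Judged by how far the bond changes have come, the transition state is central. How high does it stand? The climb comes out as a barrier in electronic energy above the minimum at the reactant end of the path at B3LYP-D3(BJ)/def2-SVP in the gas phase that comes to 24.1 kcal/mol. Beside it stands a barrier in electronic energy above the minimum at the reactant end of the path at ωB97M-V/def2-TZVP//B3LYP-D3(BJ)/def2-SVP in the gas phase that comes to 32.1 kcal/mol.

What remains of C2-C5 in the closing part of the stretch? 99% into the stretch of the path in which the bonds change, the electronic energy at B3LYP-D3(BJ)/def2-SVP in the gas phase stands at 19.4 kcal/mol above the minimum at the reactant end of the path; C2-C5 is 2.19 Å long (bond order 0.27). The point at 99% of that stretch is not the path's end: its energy stands 21.3 kcal/mol above the minimum at the product end of the path. The calculation gives a reaction energy of -1.9 kcal/mol in electronic energy between the minima at the two ends of the path at B3LYP-D3(BJ)/def2-SVP in the gas phase. This step's reaction energy is better taken from ωB97M-V/def2-TZVP, which on the same geometries gives +6.2 kcal/mol. In electronic energy the step is therefore uphill, not downhill.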